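Let us start with what the drawing gives us. Here is the acetyl case on the board, with the reacting atoms labelled: `CC(=O)[C:6]([CH:1]=[CH2:8])=[CH2:2].N#Cc1cccc([CH:9]=[O:3])c1>>CC(=O)[C:6]1=[CH:1][CH2:8][C@@H:9](c2cccc(C#N)c2)[O:3][CH2:2]1`. The diene runs C8, C1, C6, C2, and its two ends are C8 and C2. The aldehyde brings C9 and O3, and C9 also carries an aryl ring with a cyano group on it. Two bonds form, C8-C9 and C2-O3, and the ring that closes has six atoms: C2, C6, C1, C8, C9 and O3. As drawn, C1-C6 rises to a double bond, while C8-C1, C6-C2 and C9-O3 each drop to a single bond.

Now we make our one change. We rub out the acetyl group on C6 and write in a methoxy group. That gives us the diene `[CH2:8]=[CH:1][C:6](=[CH2:2])OC`, and the aldehyde `N#Cc1cccc(C=O)c1` stays as it is. The group we vary sits on C6, an atom that takes neither of the new bonds, and C6 is bonded directly to C2, which does take one. C1 stands between C6 and C8.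

From the structures alone, what should the change do? The forecaster reasoned that a methoxy group on C6 would push electron density into the diene. It reasoned that this diene would be well matched with the aldehyde. It thought that an acetyl group would withdraw density from the diene and would leave it poorly matched with the same aldehyde. The forecaster expected the methoxy member to have the lower barrier, and it guessed a figure for the gap.

What follows is electronic energy at ωB97M-V/def2-TZVP on geometries from B3LYP-D3(BJ)/def2-SVP in the gas phase, with each barrier counted from the separated molecules, wherever nothing else is named. The members are compared by their exo transition states, and the endo ones are left out. The blind forecast that the methoxy member would have the lower barrier does not hold: the barrier in electronic energy above the separated molecules at ωB97M-V/def2-TZVP//B3LYP-D3(BJ)/def2-SVP in the gas phase for the acetyl member, 20.6 kcal/mol, is lower than that for the methoxy member, 30.7 kcal/mol. On the size of the gap, the blind forecast of 6.0 kcal/mol for the gap by which the methoxy member would lie below the other, both barriers taken in electronic energy above the separated molecules at ωB97M-V/def2-TZVP//B3LYP-D3(BJ)/def2-SVP in the gas phase, came out 16.1 kcal/mol too large. With the group on C6 as the one difference, the barrier in electronic energy above the separated molecules at ωB97M-V/def2-TZVP//B3LYP-D3(BJ)/def2-SVP in the gas phase of the acetyl member lies 10.1 kcal/mol below that of the methoxy member.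

We turn to the two transition states and take the new bonds one at a time. By bond order is meant the Wiberg bond order in the IAO basis, by charge the IAO charge, at B3LYP-D3(BJ)/def2-SVP. The group stands on C6, and C6 is bonded to C2. The bond to ask about now is C2-O3. The two members are about the same in the share of its change in bond order that C2-O3 has made, the charge on C8 and the charge on O3, all at the transition state. That leaves C8-C9, at the other end of the diene from the group we changed. The share of its change in bond order that C8-C9 has made at the transition state of the methoxy member, 48%, is larger than that at the transition state of the acetyl member, 41%.

How evenly do the two new bonds change within each member? At the transition state of the methoxy member, C8-C9 and C2-O3 are about equally far along, and C2-O3 and C8-C9 are about equally far along at the transition state of the acetyl member. Where on the path do the two saddle points stand? The transition state is central in both members. And where does each step end? The reaction energy in electronic energy between the separate, relaxed molecules of the two sides at ωB97M-V/def2-TZVP//B3LYP-D3(BJ)/def2-SVP in the gas phase for the methoxy member, -25.3 kcal/mol, is higher than that for the acetyl member, -30.6 kcal/mol.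

We look now at the charges on two of the carbons that take part in the new bonds. At the aldehyde end, the charge on C9 at the transition state of the acetyl member, 0.15 e, is more positive than that at the transition state of the methoxy member, 0.12 e. At the diene end, next to the group on C6, the charge on C2 at the transition state of the acetyl member, -0.10 e, is more positive than that at the transition state of the methoxy member, -0.18 e. Does the charge on C2 at the transition state go with the barrier here?

In this pair the lower barrier in electronic energy above the separated molecules at ωB97M-V/def2-TZVP//B3LYP-D3(BJ)/def2-SVP in the gas phase goes with the less negative charge on C2 at the transition state.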